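`CC(C)[C@H]1[C@H]([N+](=O)[O-])[C@@:8]2(C)[N:9]=[CH:1][C@@H:6]1[N:2]=[N:3]2`

The reactant is bicyclic, with C8 and C6 as its two bridgehead carbons. C8 bears a methyl group, and the ring carbon next to it bears the nitro group. C6 bears a hydrogen, and the ring carbon next to it bears the isopropyl group. Three links join C8 to C6: N9 and C1, double-bonded to each other; N3 and N2, also double-bonded to each other; and the two carbons that carry the nitro and isopropyl groups.

The reaction as drawn is `CC(C)[C@H]1[C@H]([N+](=O)[O-])[C@@:8]2(C)[N:9]=[CH:1][C@@H:6]1[N:2]=[N:3]2>>CC(C)[C@H]1[C@H]([N+](=O)[O-])[C:8](C)=[N:9][CH:1]=[CH:6]1.[N:2]#[N:3]`. As drawn, from left to right, this step is a retro-Diels-Alder loss of dinitrogen from the bicyclic adduct of an azine and an alkene. Two bonds break, C8-N3 and N2-C6. Each of C8 and C6 gives up one bond to nitrogen: N3 on C8, N2 on C6. The atoms N2 and N3 leave as dinitrogen, and N3-N2 rises to a triple bond. In the remaining ring, C8-N9 rises to a double bond, C6-C1 rises to a double bond, and C1-N9 drops to a single bond. N9 stays bonded to C8 and C1, and C1 stays bonded to C6. The product that stays behind is a six-membered ring holding one nitrogen, and the methyl, nitro and isopropyl groups are all still on it. The drawing leaves open how high the path climbs, where its transition state lies, and in which order the two breaking bonds go.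

The setting, unless another is named: electronic energy, B3LYP-D3(BJ)/def2-SVP, the gas phase; a barrier is measured from the minimum at the reactant end of the path. The charges are IAO charges and the bond orders are of Wiberg's kind, in the IAO basis.

Where on the path does the transition state lie? The transition state is reached at 25% of the stretch of the path in which the bonds change. C8-N3 and N2-C6 are the bonds to read: the point at 25% of the stretch of the path in which the bonds change has an electronic energy at B3LYP-D3(BJ)/def2-SVP in the gas phase of 6.1 kcal/mol above the minimum at the reactant end of the path, with 1.80 Å for C8-N3 (bond order 0.58), 1.83 Å for N2-C6 (0.58). In the calculation, the step carries a barrier of 6.1 kcal/mol in electronic energy above the minimum at the reactant end of the path at B3LYP-D3(BJ)/def2-SVP in the gas phase. Beside it stands a barrier of 9.6 kcal/mol in electronic energy above the minimum at the reactant end of the path at ωB97M-V/def2-TZVP//B3LYP-D3(BJ)/def2-SVP in the gas phase.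

How far have the two breaking bonds come at the transition state? At the transition state the two breaking bonds stand, on average, at 37% of their change in bond order; under 40% counts as early and over 60% as late, so it is early; the per cent of the stretch measures something else, the place on the way. And which of N2-C6 and C8-N3 has come further there? N2-C6 and C8-N3 are about equally far along at the transition state.

Do the two bonds change together or one after the other along the path? Along the path N2-C6 and C8-N3 change together. The path runs in one stage. C8-N3 is half changed at 34% of the stretch of the path in which the bonds change, and N2-C6 is half changed at 33% of that stretch.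

Then the same two bonds, C8-N3 and N2-C6, are read once more: the point at 75% of the stretch of the path in which the bonds change has an electronic energy at B3LYP-D3(BJ)/def2-SVP in the gas phase of 14.6 kcal/mol below the minimum at the reactant end of the path, with 2.28 Å for C8-N3 (bond order 0.10), 2.31 Å for N2-C6 (0.11). The point at 75% of that stretch is not the path's end: its energy stands 21.4 kcal/mol above the minimum at the product end of the path. The step has a reaction energy of -36.0 kcal/mol in electronic energy between the minima at the two ends of the path at B3LYP-D3(BJ)/def2-SVP in the gas phase.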